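`C[S@@:2](=[O:8])[CH2:1][CH2:3]C=O>>C[S:2][OH:8].O=C[CH:3]=[CH2:1]`

`CC(=O)N(C)[CH2:3][CH2:1][S@:2](C)=[O:8]>>CC(=O)N(C)[CH:3]=[CH2:1].C[S:2][OH:8]`

Each of the two reactions drawn here, read from left to right, is a sulfoxide syn elimination.

Constant across the formyl member and the acetyl(methyl)amino member: a two-carbon chain, C1 and C3, with a methyl sulfoxide on C1. S2 is joined to C1, to a methyl group and to O8. The reacting atoms carry the same labels in both drawings. O8 picks up H3 from C3: H3-O8 forms, H3-C3 breaks and C1-S2 breaks, so two bonds break and one forms. C3-C1 rises to a double bond, and S2-O8 drops to a single bond.

The one thing changed is the group on C3. In the formyl member, C3 is joined to the carbonyl carbon of an aldehyde group. In the acetyl(methyl)amino member, C3 is joined to an amide nitrogen that also bears a methyl group and an acetyl group. Either way the group stands directly on a reacting atom, the carbon that gives up H3, and C1 carries only hydrogens besides S2.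

Products: both members release methanesulfenic acid, with S2 still holding its methyl group and O8 now holding the former H3. The other product is an alkene with C1 as its methylene end: propenal from the formyl member, a vinyl amide from the acetyl(methyl)amino member.

No structure is optimised anew for either level: the geometries are those of B3LYP-D3(BJ)/def2-SVP; two barriers that lie 1.0 kcal/mol or less apart count as too close to call; both members' barriers are counted from the reactant at its lowest located minimum; every barrier below is an electronic energy in the gas phase.

The formyl member comes to a barrier of 20.4 kcal/mol at M06-2X/def2-TZVP, the acetyl(methyl)amino member to one of 40.9 kcal/mol, a gap of 20.5 kcal/mol with the formyl member as the lower.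

At ωB97M-V/def2-TZVP the calculation gives 22.2 kcal/mol for the formyl member and 42.4 kcal/mol for the acetyl(methyl)amino member: the two lie 20.2 kcal/mol apart, and the formyl member has the lower barrier.

Between M06-2X/def2-TZVP and ωB97M-V/def2-TZVP the two barriers move by +1.8 kcal/mol (the formyl member) and +1.5 kcal/mol (the acetyl(methyl)amino member); the acetyl(methyl)amino member's barrier less the formyl member's makes a gap of +20.5 kcal/mol before the change and of +20.2 kcal/mol after, a move of 0.3 kcal/mol.

Over 72 counted pairs, made of 66 reactions of this class, a barrier's move has a median size of 1.7 kcal/mol, a gap's move one of 0.1 kcal/mol, and eight of ten gaps move by no more than 0.4 kcal/mol; where the gap is called at M06-2X/def2-TZVP, in 55 pairs, the order holds at ωB97M-V/def2-TZVP in 55, turns in none and is too close to call in none; the count takes in this pair too.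

If a further pair of this class is in question, the gap at M06-2X/def2-TZVP stands for the gap at ωB97M-V/def2-TZVP, give or take 0.4 kcal/mol in eight cases of ten; a single barrier is another matter: its median move, 1.7 kcal/mol, is at least twice the gap's, 0.1 kcal/mol; none of these numbers says how accurate either level is.

Here the gap moves by 0.3 kcal/mol, which is within the allowance of 0.4 kcal/mol; and the order stands: the lower barrier is the formyl member's at M06-2X/def2-TZVP and at ωB97M-V/def2-TZVP.

How often such an estimate holds was counted on some computed cases of the class; for further cases it may hold less often.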